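Question: how high is the barrier of the rearrangement of `[CH2:8]=[CH:7][O:4][CH2:9]/[CH:1]=[CH:3]/c1cccnc1` to `C=C[C@@H](CC=O)c1cccnc1`, and what does that number depend on?

Read the structures as drawn. C3 carries the pyridyl ring and is doubly bonded to C1. C1 is joined to the methylene carbon C9, and C9 hangs on the ether oxygen O4. On the other side of O4 stands the vinyl group, C7 and its terminal methylene C8. In the step C8-C3 forms and O4-C9 breaks. C7-O4 rises to a double bond, and so does C9-C1. C8-C7 drops to a single bond, and so does C1-C3. The reacting atoms form a ring of six atoms at the transition state, in the chair shape. In the product C3 is a saturated stereocentre that bears the pyridyl ring, the new vinyl group and the chain ending in the aldehyde.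

The forecaster reasoned that trading a carbon-carbon double bond for a carbonyl group should release energy. It thought that the conjugation between the ring and the alkene would be given up in the product, so that the release should be reduced. For the barrier, the forecaster argued that the ring on C3 would stabilise the character developing at that carbon in the transition state, and it expected the climb to be eased by this.

A convention comes before any energy: unless something else is named, an energy here is an electronic energy at ωB97M-V/def2-TZVP on geometries from B3LYP-D3(BJ)/def2-SVP in the gas phase, and a barrier is counted from the reactant at its lowest located minimum. For the saddle point the calculation finds a barrier in electronic energy above the reactant at its lowest located minimum at ωB97M-V/def2-TZVP//B3LYP-D3(BJ)/def2-SVP in the gas phase that comes to 34.1 kcal/mol. On the height of the climb, the blind forecast of 26.0 kcal/mol for the barrier in electronic energy above the reactant at its lowest located minimum at ωB97M-V/def2-TZVP//B3LYP-D3(BJ)/def2-SVP in the gas phase came out 8.1 kcal/mol too low. Product and reactant are separated by a reaction energy in electronic energy between the separate, relaxed molecules of the two sides at ωB97M-V/def2-TZVP//B3LYP-D3(BJ)/def2-SVP in the gas phase that comes to -13.2 kcal/mol. The blind forecast of -17.0 kcal/mol for the reaction energy in electronic energy between the separate, relaxed molecules of the two sides at ωB97M-V/def2-TZVP//B3LYP-D3(BJ)/def2-SVP in the gas phase came out 3.8 kcal/mol too low.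

The same saddle point can be quoted in other kinds of energy. With vibrations at rest included, going from electronic energy to electronic energy with zero-point energy at B3LYP-D3(BJ)/def2-SVP in the gas phase lowers the barrier, counted from the reactant at its lowest located minimum, by 1.5 kcal/mol. Next, going from electronic energy to enthalpy at B3LYP-D3(BJ)/def2-SVP in the gas phase lowers the barrier, counted from the reactant at its lowest located minimum, by 1.9 kcal/mol. The free energy of activation is the difference in free energy between the transition state and the reactant, the quantity that enters the rate constant. The harmonic treatment yields a barrier in free energy (harmonic, 1 atm) above the reactant at its lowest located minimum at ωB97M-V/def2-TZVP//B3LYP-D3(BJ)/def2-SVP in the gas phase that comes to 33.6 kcal/mol. With the other treatment of the low modes and the other standard state, the result is a barrier in free energy (low modes after Grimme, 1 M) above the reactant at its lowest located minimum at ωB97M-V/def2-TZVP//B3LYP-D3(BJ)/def2-SVP in the gas phase that comes to 33.2 kcal/mol.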